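Problem as set: take `C=[C:3](C)[N:4](C)[C:7](N)=[CH2:2]>>C=[C:3](C)[CH2:2]/[C:7](N)=[N:4]\C`, in which the isopropenyl carbon C3 changes its partner. How high is the barrier above the reactant, and where between reactant and product does the transition state stand? The energies are electronic energies at B3LYP-D3/TZVP in the gas phase, each side as the set optimised it: the energies and the saddle point come from the RGD1 data set, which assigned the saddle point to this reaction with a trained classifier and reports no path followed from it at a DFT level. Ours are the bond orders (Wiberg, IAO basis) and the IAO charges, at B3LYP-D3(BJ)/def2-SVP on the set's geometries.

Solution. Read the drawn structures side by side. In the reactant C3 is bonded to N4, and C7 carries a double bond to the methylene carbon C2. In the product C3 is bonded to C2, and C7 carries its double bond to N4. So C3-C2 forms, N4-C3 breaks, N4-C7 rises to a double bond and C7-C2 drops to a single bond. N4 and C2 are both attached to C7, so the reacting atoms C3, N4, C7 and C2 form a ring of four atoms at the transition state.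

What would one expect without a computer? The forecaster reasoned that a four-centre shift should cost a lot. It thought that the two nitrogen atoms on C7 would push electron density onto C2 and so soften the cost. The forecaster pictured C3 bound in part to both N4 and C2, and it expected both contacts to be stretched beyond normal single bonds.

Now the energies. For the climb the computed result is a barrier above the reactant that comes to 55.6 kcal/mol. The blind forecast of 37.0 kcal/mol for the barrier was 18.6 kcal/mol too low. The balance of the two sides is a reaction energy that comes to -13.4 kcal/mol. The way back has a reverse barrier of 69.0 kcal/mol above the product.

Next the geometry of the ring. The optimised saddle point has C3-C2 at 1.83 Å and N4-C3 at 1.58 Å at the transition state. On the new carbon-carbon contact: the forecast of 2.12 Å for C3-C2 was 0.29 Å too long. For the bond to nitrogen, the forecast of 2.02 Å for N4-C3 was 0.44 Å too long.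

How far has each bond changed? In bond-order terms, C3-C2 has made 64% of its change in bond order, and N4-C3 has made 33% of its change in bond order. On average the two forming and breaking bonds stand at 49% of their change in bond order.

The answer: a barrier of 55.6 kcal/mol above the reactant at B3LYP-D3/TZVP; a central transition state.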